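`Clc1cccc(-c2cc[c:3]([N+:4]#[C-:9])cc2)c1`

As drawn, the ring carbon C3 carries an isocyanide group made of N4 and C9, and the whole change takes place at that group: `Clc1cccc(-c2cc[c:3]([N+:4]#[C-:9])cc2)c1>>Clc1cccc(-c2cc[c:3]([C:9]#[N:4])cc2)c1`. As drawn, from left to right, this step is a rearrangement of an isocyanide to a nitrile.

The reactant is a biphenyl: two six-membered benzene rings joined by one single bond between ring carbons. One of these rings holds the reacting atoms. In that ring, C3 stands para to the carbon of the inter-ring bond. The two ring carbons next to C3 each carry a hydrogen atom and no other substituent. The second ring carries a chlorine atom, meta to its own carbon of the inter-ring bond.

In the reactant, N4 is the atom bonded to C3. It bears a formal positive charge. C9 is the terminal atom of the group, bears a formal negative charge and has no further substituent. N4 and C9 are drawn with a triple bond between them. In the product the two atoms stand the other way round: C9 is the atom on C3, N4 is the terminal atom, and the group is a cyano group, drawn with no formal charges.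

One bond forms and one breaks. C3-C9 forms, a new carbon-carbon bond between the ring and the atom that was terminal in the reactant. C3-N4 breaks, and the link from the ring to nitrogen is lost. N4 and C9 stay bonded to each other, with a triple bond drawn on both sides, so the group keeps its two atoms and turns end for end on the ring.

Nothing else in the drawing differs. The chlorine atom, the inter-ring bond and all the ring hydrogens are the same on both sides, and no atom enters or leaves, so reactant and product are isomers. The reacting atoms are therefore three: C3, N4 and C9. Of these, C3 alone belongs to a ring, and it bears no hydrogen on either side. A path followed from the saddle point down to both ends joins the two structures.

Energies are electronic, at B3LYP-D3(BJ)/def2-SVP in the gas phase, counted from the minimum at the reactant end of the path; how far a bond has come means the share made of its change in Wiberg bond order between the path's two ends. The barrier comes to 42.0 kcal/mol, the reaction energy to -19.3 kcal/mol. At the saddle point C3-C9 measures 1.63 Å (bond order 0.69) and C3-N4 measures 1.78 Å (bond order 0.45). The 195 steps of its class, computed alike, have a median of 61% for how far the two forming and breaking bonds have come at the saddle point, and eight of ten lie between 53% and 62%; here it is 61% on the mean: this step lies at that median. Three classes computed alike, in the order of their median reaction energies, each with that median and with the median of how far the bonds have come at its saddle points: a 1,3-dipolar cycloaddition of a nitrile ylide to an alkyne, 46 steps: -91.5 kcal/mol, 16%; this step's class, 195 steps: -19.3 kcal/mol, 61%; a loss of carbon monoxide from a furan-2,3-dione to an alpha-oxoketene, 158 steps: +18.8 kcal/mol, 69%. On a next step of this step's class allow for 8 points to either side of the class's median: eight of ten or more of its steps lie within that.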